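In `COC(=O)[C:3]1=[CH:9]CCCC1=O`, C3 carries the ester group and stands next to the ketone carbon of a six-membered ring, while C9, the other end of the C9-C3 double bond, bears one hydrogen. In `Cl[C:1]#[N+:2][O-:8]`, C1 carries the chlorine, N2 bears the formal positive charge and O8 the formal negative one. The step is drawn as `Cl[C:1]#[N+:2][O-:8].COC(=O)[C:3]1=[CH:9]CCCC1=O>>COC(=O)[C@:3]12C(=O)CCC[C@H:9]1[C:1](Cl)=[N:2][O:8]2`. The C1-C9 bond and the O8-C3 bond form and close a ring of five atoms, C1-N2 drops from a triple to a double bond, and C9-C3 drops to a single bond.

As drawn, from left to right, this step is a 1,3-dipolar cycloaddition of a nitrile oxide to an alkene.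

The forecaster reasoned that the barrier would reflect the distortion needed to bend the linear dipole and to pyramidalize C3 and C9. It argued that the chlorine on C1 would help little with an electron-poor alkene. It assumed that forming the quaternary center at C3 would raise the barrier somewhat. For the reaction energy, the forecaster expected the new bonds and the carbon-nitrogen double bond to outweigh the loss of the enone conjugation and of the dipole's pi system. It thought that the quaternary carbon and the fused bicyclic frame would trim the gain.

How high, then, is the saddle point? The setting, unless another is named: electronic energy, ωB97M-V/def2-TZVP//B3LYP-D3(BJ)/def2-SVP, the gas phase, with a barrier measured from the separated molecules. On that footing the calculation gives a barrier that comes to 7.4 kcal/mol above the separated molecules, in electronic energy at ωB97M-V/def2-TZVP//B3LYP-D3(BJ)/def2-SVP in the gas phase. Concerning the height of the saddle point, the blind forecast of 14.0 kcal/mol for the barrier in electronic energy above the separated molecules at ωB97M-V/def2-TZVP//B3LYP-D3(BJ)/def2-SVP in the gas phase proved 6.6 kcal/mol too high.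

The bare electronic energy is only the first of several kinds of energy that can be quoted for this one saddle point. Zero-point energy comes next, with a barrier that comes to 8.2 kcal/mol above the separated molecules, in electronic energy with zero-point energy at ωB97M-V/def2-TZVP//B3LYP-D3(BJ)/def2-SVP in the gas phase. The thermal terms of enthalpy bring a barrier that comes to 7.3 kcal/mol above the separated molecules, in enthalpy at ωB97M-V/def2-TZVP//B3LYP-D3(BJ)/def2-SVP in the gas phase. Free energy is the next kind to consider, and the harmonic treatment yields a barrier that comes to 22.1 kcal/mol above the separated molecules, in free energy (harmonic, 1 atm) at ωB97M-V/def2-TZVP//B3LYP-D3(BJ)/def2-SVP in the gas phase. At B3LYP-D3(BJ)/def2-SVP in the gas phase, free energy (harmonic, 1 atm) in place of electronic energy raises the barrier, counted from the separated molecules, by 14.7 kcal/mol.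

The treatment of low modes after Grimme gives each vibration an entropy between that of a harmonic oscillator and that of a free rotor, closer to the rotor the softer the vibration, while zero-point energy and enthalpy stay harmonic. With it the saddle point stands at a barrier that comes to 21.4 kcal/mol above the separated molecules, in free energy (low modes after Grimme, 1 atm) at ωB97M-V/def2-TZVP//B3LYP-D3(BJ)/def2-SVP in the gas phase. A change of standard state gives a barrier that comes to 19.5 kcal/mol above the separated molecules, in free energy (low modes after Grimme, 1 M) at ωB97M-V/def2-TZVP//B3LYP-D3(BJ)/def2-SVP in the gas phase. The harmonic counterpart is a barrier that comes to 20.2 kcal/mol above the separated molecules, in free energy (harmonic, 1 M) at ωB97M-V/def2-TZVP//B3LYP-D3(BJ)/def2-SVP in the gas phase.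

The count can also start elsewhere, since the two partners form a complex at the reactant end of the path. From that minimum the calculation has a barrier that comes to 13.6 kcal/mol above the complex of the two partners, in electronic energy at ωB97M-V/def2-TZVP//B3LYP-D3(BJ)/def2-SVP in the gas phase. The free-energy count from the same minimum, with the low modes treated as above, comes out as a barrier that comes to 15.9 kcal/mol above the complex of the two partners, in free energy (low modes after Grimme, 1 atm) at ωB97M-V/def2-TZVP//B3LYP-D3(BJ)/def2-SVP in the gas phase. Counted from the complex of the two partners the barrier in electronic energy at B3LYP-D3(BJ)/def2-SVP in the gas phase is 8.1 kcal/mol higher than counted from the separated molecules. Keep basis-set superposition in mind: with a double-zeta basis, partners that sit close use each other's basis functions, so the complex and the saddle point both come out a few kcal/mol too low relative to the separated molecules.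

What remains is where the step leads. The path ends with a -49.8 kcal/mol reaction energy between the minima at the two ends of the path, in electronic energy at ωB97M-V/def2-TZVP//B3LYP-D3(BJ)/def2-SVP in the gas phase. The same two minima show a -39.5 kcal/mol reaction energy between the minima at the two ends of the path, in electronic energy at B3LYP-D3(BJ)/def2-SVP in the gas phase. The two sides have a -56.0 kcal/mol reaction energy between the separate, relaxed molecules of the two sides, in electronic energy at ωB97M-V/def2-TZVP//B3LYP-D3(BJ)/def2-SVP in the gas phase. The blind forecast of -34.0 kcal/mol for the reaction energy in electronic energy between the separate, relaxed molecules of the two sides at ωB97M-V/def2-TZVP//B3LYP-D3(BJ)/def2-SVP in the gas phase proved 22.0 kcal/mol too high.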